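If I take one saddle point and work out its energy again at other levels, what barrier do I get each time?

Start with the drawing, and keep it in front of you. The step as drawn is `N#Cc1cccc([C:5]#[N+:9][O-:7])c1.CC(=O)[C:2]#[CH:3]>>CC(=O)[c:2]1[c:5](-c2cccc(C#N)c2)[n:9][o:7][cH:3]1`. C5 carries the benzene ring with its cyano group and is bonded to N9, and N9 is bonded to O7. On the other partner, C2 carries the acetyl group, while C3 carries a hydrogen. Two bonds form, C5-C2 and O7-C3, and the drawn product has a five-membered ring.

As drawn, from left to right, this step is a 1,3-dipolar cycloaddition of a nitrile oxide to an alkyne.

At the saddle point the reacting atoms form a ring of five atoms. That saddle point and the minima on both sides were optimised at B3LYP-D3(BJ)/def2-SVP, and every other level here is a single point on those geometries. What does each level give for the barrier and the reaction energy, and how many kcal/mol separate its barrier from that of the geometry's own level?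

The setting, unless another is named: electronic energy, B3LYP-D3(BJ)/def2-SVP, the gas phase, with a barrier measured from the separated molecules. On those terms the step has a barrier that comes to 6.0 kcal/mol above the separated molecules, in electronic energy at B3LYP-D3(BJ)/def2-SVP in the gas phase. For the two ends of the step, the calculation has a reaction energy that comes to -84.2 kcal/mol between the separate, relaxed molecules of the two sides, in electronic energy at B3LYP-D3(BJ)/def2-SVP in the gas phase.

Begin with the single point that shares the first part of its name with the geometry's own level. Here the step has a barrier that comes to 11.8 kcal/mol above the separated molecules, in electronic energy at B3LYP/6-31G(d)//B3LYP-D3(BJ)/def2-SVP in the gas phase. Its two ends are separated by a reaction energy that comes to -80.2 kcal/mol between the separate, relaxed molecules of the two sides, in electronic energy at B3LYP/6-31G(d)//B3LYP-D3(BJ)/def2-SVP in the gas phase. With B3LYP-D3(BJ)/def2-SVP as the reference, B3LYP/6-31G(d)//B3LYP-D3(BJ)/def2-SVP gives a barrier, counted from the separated molecules, that is 5.8 kcal/mol higher, in electronic energy in the gas phase.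

Now take the next name, with its two basis sets in turn. The first of them brings a barrier that comes to 11.2 kcal/mol above the separated molecules, in electronic energy at M06-2X/6-311+G(d,p)//B3LYP-D3(BJ)/def2-SVP in the gas phase. Alongside it stands a reaction energy that comes to -83.1 kcal/mol between the separate, relaxed molecules of the two sides, in electronic energy at M06-2X/6-311+G(d,p)//B3LYP-D3(BJ)/def2-SVP in the gas phase. With B3LYP-D3(BJ)/def2-SVP as the reference, M06-2X/6-311+G(d,p)//B3LYP-D3(BJ)/def2-SVP gives a barrier, counted from the separated molecules, that is 5.2 kcal/mol higher, in electronic energy in the gas phase.

The second basis set brings a barrier that comes to 13.1 kcal/mol above the separated molecules, in electronic energy at M06-2X/def2-TZVP//B3LYP-D3(BJ)/def2-SVP in the gas phase. Its partner figure is a reaction energy that comes to -81.7 kcal/mol between the separate, relaxed molecules of the two sides, in electronic energy at M06-2X/def2-TZVP//B3LYP-D3(BJ)/def2-SVP in the gas phase. With B3LYP-D3(BJ)/def2-SVP as the reference, M06-2X/def2-TZVP//B3LYP-D3(BJ)/def2-SVP gives a barrier, counted from the separated molecules, that is 7.1 kcal/mol higher, in electronic energy in the gas phase.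

One name remains, again with two basis sets. The first pair of figures opens with a barrier that comes to 10.8 kcal/mol above the separated molecules, in electronic energy at ωB97X-D/6-311+G(d,p)//B3LYP-D3(BJ)/def2-SVP in the gas phase. Beside it comes a reaction energy that comes to -83.7 kcal/mol between the separate, relaxed molecules of the two sides, in electronic energy at ωB97X-D/6-311+G(d,p)//B3LYP-D3(BJ)/def2-SVP in the gas phase. With B3LYP-D3(BJ)/def2-SVP as the reference, ωB97X-D/6-311+G(d,p)//B3LYP-D3(BJ)/def2-SVP gives a barrier, counted from the separated molecules, that is 4.8 kcal/mol higher, in electronic energy in the gas phase.

The last single point has a barrier that comes to 9.5 kcal/mol above the separated molecules, in electronic energy at ωB97X-D/def2-SVP//B3LYP-D3(BJ)/def2-SVP in the gas phase. For the ends of the step it has a reaction energy that comes to -90.3 kcal/mol between the separate, relaxed molecules of the two sides, in electronic energy at ωB97X-D/def2-SVP//B3LYP-D3(BJ)/def2-SVP in the gas phase. With B3LYP-D3(BJ)/def2-SVP as the reference, ωB97X-D/def2-SVP//B3LYP-D3(BJ)/def2-SVP gives a barrier, counted from the separated molecules, that is 3.5 kcal/mol higher, in electronic energy in the gas phase.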